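In the five-membered ring of `CC1[C-:8]=[N+:6](C)C(=O)O1`, the reacting carbon C8 stands between N6 and a ring carbon that bears a methyl group and a hydrogen, and N6 itself carries a methyl group and the carbonyl carbon of the ring. That carbonyl carbon is joined to the ring oxygen, which closes the ring at the methyl-bearing carbon. The partner is methane, `C`, and the reaction as drawn is `CC1OC(=O)[N+:6](C)=[C-:8]1.[CH4:7]>>CC1OC(=O)[N:6](C)[CH:8]1[CH3:7]`. A class means here the same pattern of bonds that form, break or change their order, between the same elements; its members are steps of two public data sets, computed anew.

As drawn, C8 and N6 are joined by a double bond, with a formal negative charge on C8 and a formal positive charge on N6. C8 carries no hydrogen and no substituent beyond its two ring neighbours. The second reacting carbon is C7, the carbon of methane, and H7 is one of its four hydrogens; the other three stay on C7 throughout the step. Two bonds form and one breaks: C8-H7 forms, C8-C7 forms and C7-H7 breaks. Both new bonds end at C8, the atom with the formal negative charge. In the same step C8-N6 drops to a single bond. At the saddle point C8, C7 and H7 form a ring of three atoms, and C8-N6 lies outside that ring. The product keeps the five-membered ring: C8 now bears the former H7 and a methyl group, which is C7 with its three remaining hydrogens, and N6 is neutral, with three single bonds.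

On geometries from B3LYP-D3(BJ)/def2-SVP throughout: electronic energies in the gas phase, with barriers from the separated molecules. This step's barrier reads 31.7 kcal/mol at B3LYP/def2-SVP and 26.7 kcal/mol at B3LYP-D3(BJ)/def2-SVP, a move by -5.0 kcal/mol. That move has a median of -4.5 kcal/mol in its class (48 steps computed alike) and runs from -6.2 kcal/mol to -3.6 kcal/mol in eight of ten: this step lies inside that span. A next step of this class computed alike: its barrier at B3LYP/def2-SVP plus the class's median, give or take 1.7 kcal/mol, is what to expect at B3LYP-D3(BJ)/def2-SVP: it held in eight of ten or more of these steps. On this step itself 31.7 kcal/mol with the median added gives 27.2 kcal/mol, 0.5 kcal/mol from the 26.7 kcal/mol at B3LYP-D3(BJ)/def2-SVP: within that allowance; with nothing added the two barriers lie 5.0 kcal/mol apart; this step is itself among the 48 steps counted.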